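What is the barrier of the step `CC(=O)O/[CH:7]=[CH:4]\[CH:8]=[CH2:9].c1coc([CH:6]=[O:3])n1>>CC(=O)O[C@@H:7]1[CH:4]=[CH:8][CH2:9][C@@H:6](c2ncco2)[O:3]1`, and how does its value depend on the kind of energy and on the point from which it is counted?

The answer starts from the structures. C7 carries the oxygen of an ester group and stands at one end of a four-carbon chain; C9, a methylene end, stands at the other. C4 and C8 are the inner carbons of that chain. On the other side, C6 is an aldehyde carbon bonded to an oxazole ring, at the ring carbon between nitrogen and oxygen, and O3 is the aldehyde oxygen. Two bonds form, C9-C6 and C7-O3, so a six-membered ring closes. C8-C4 rises to a double bond, while C4-C7, C9-C8 and C6-O3 each drop to a single bond.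

As drawn, from left to right, this step is a hetero-Diels-Alder reaction of a diene with a heterodienophile.

The forecaster reasoned that the oxazole ring would lower the acceptor level of the carbonyl group. It judged that a carbonyl partner would still be sluggish beside an alkene. It assumed that nothing around the molecules would stabilise the charge separation at the transition state. It concluded that the sluggish carbonyl should outweigh the good match of the partners. For the energy of the whole step, the forecaster reasoned that the strong carbonyl double bond and its conjugation with the ring would be lost. It concluded that this loss should hold back the energy released.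

One convention comes first: unless something else is named, an energy here is an electronic energy at ωB97M-V/def2-TZVP on geometries from B3LYP-D3(BJ)/def2-SVP in the gas phase and a barrier is counted from the separated molecules. The calculation gives a 22.9 kcal/mol barrier in electronic energy above the separated molecules at ωB97M-V/def2-TZVP//B3LYP-D3(BJ)/def2-SVP in the gas phase. The blind forecast of 25.0 kcal/mol for the barrier in electronic energy above the separated molecules at ωB97M-V/def2-TZVP//B3LYP-D3(BJ)/def2-SVP in the gas phase was 2.1 kcal/mol too high.

The same saddle point can be quoted in other kinds of energy. Zero-point energy brings a 24.7 kcal/mol barrier in electronic energy with zero-point energy above the separated molecules at ωB97M-V/def2-TZVP//B3LYP-D3(BJ)/def2-SVP in the gas phase. The enthalpy scale shows a 23.8 kcal/mol barrier in enthalpy above the separated molecules at ωB97M-V/def2-TZVP//B3LYP-D3(BJ)/def2-SVP in the gas phase.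

The free energy of activation is the difference in Gibbs energy between the saddle point and the starting state, the quantity that fixes the rate constant in transition-state theory. On that scale the step has a 38.4 kcal/mol barrier in free energy (harmonic, 1 atm) above the separated molecules at ωB97M-V/def2-TZVP//B3LYP-D3(BJ)/def2-SVP in the gas phase. Grimme's treatment of the low modes gives a 39.3 kcal/mol barrier in free energy (low modes after Grimme, 1 atm) above the separated molecules at ωB97M-V/def2-TZVP//B3LYP-D3(BJ)/def2-SVP in the gas phase. The other standard state brings a 36.5 kcal/mol barrier in free energy (harmonic, 1 M) above the separated molecules at ωB97M-V/def2-TZVP//B3LYP-D3(BJ)/def2-SVP in the gas phase. With both choices made, the step has a 37.4 kcal/mol barrier in free energy (low modes after Grimme, 1 M) above the separated molecules at ωB97M-V/def2-TZVP//B3LYP-D3(BJ)/def2-SVP in the gas phase.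

The starting point is the remaining choice, and the complex of the two partners offers a second one. Counted from there, the step has a 29.5 kcal/mol barrier in electronic energy above the complex of the two partners at ωB97M-V/def2-TZVP//B3LYP-D3(BJ)/def2-SVP in the gas phase. The same start gives a 31.5 kcal/mol barrier in free energy (harmonic, 1 M) above the complex of the two partners at ωB97M-V/def2-TZVP//B3LYP-D3(BJ)/def2-SVP in the gas phase.

Last comes where the step leads. The path has a reaction energy that comes to -24.1 kcal/mol in electronic energy between the minima at the two ends of the path at ωB97M-V/def2-TZVP//B3LYP-D3(BJ)/def2-SVP in the gas phase. The step has a reaction energy that comes to -33.5 kcal/mol in electronic energy between the separate, relaxed molecules of the two sides at ωB97M-V/def2-TZVP//B3LYP-D3(BJ)/def2-SVP in the gas phase. The blind forecast of -15.0 kcal/mol for the reaction energy in electronic energy between the separate, relaxed molecules of the two sides at ωB97M-V/def2-TZVP//B3LYP-D3(BJ)/def2-SVP in the gas phase was 18.5 kcal/mol too high.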